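`C[Se@@:5](=[O:8])[CH2:3][CH2:7]c1ccoc1>>C[Se:5][OH:8].c1cc([CH:7]=[CH2:3])co1`

`C[Se@@:5](=[O:8])[CH2:3][CH2:7]c1ccc(C#N)cc1>>C[Se:5][OH:8].N#Cc1ccc([CH:7]=[CH2:3])cc1`

Each of the two reactions drawn here, read from left to right, is a selenoxide syn elimination.

In the 3-furyl member and the 4-cyanophenyl member alike, the reactant is built around the selenium atom Se5, which carries a methyl group, a doubly bonded oxygen O8 and a two-carbon chain. The chain is joined to Se5 through the methylene carbon C3, and C3 is bonded to C7, a methylene carbon that bears H7. In each reaction H7-O8 forms, H7-C7 breaks, C3-Se5 breaks, and C7-C3 rises to a double bond. The selenium-oxygen bond is drawn double in each reactant and single in the selenium product.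

The one group that is changed is the ring on C7, so it stands directly on an atom that loses a bond. The 3-furyl member has a five-membered ring of four carbons and one oxygen, attached through a ring carbon that is not bonded to the ring oxygen. The 4-cyanophenyl member has a six-membered carbon ring with a cyano group para to the point of attachment.

Both reactions give one selenium product, in which Se5 carries the methyl group and the hydroxyl group O8-H7. The other product is the ring bearing a vinyl group, made up of C7 and C3.

Both kinds of energy rest on the geometries computed at B3LYP-D3(BJ)/def2-SVP, and the harmonic frequencies are computed there too; a gap is called only where it is larger than 1.0 kcal/mol; a barrier means, for both members, the height above the reactant at its lowest located minimum; all barriers here come from one level, B3LYP-D3(BJ)/def2-SVP, in the gas phase; 298.15 K and 1 atm, ideal gas, are the conditions of the free energies.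

In electronic energy the barrier is 19.6 kcal/mol for the 3-furyl member and 18.2 kcal/mol for the 4-cyanophenyl member: the 4-cyanophenyl member has the lower barrier, by 1.4 kcal/mol.

The barriers in free energy are 15.5 kcal/mol for the 3-furyl member and 14.0 kcal/mol for the 4-cyanophenyl member; the 4-cyanophenyl member's is the lower by 1.5 kcal/mol.

From electronic energy to free energy the 3-furyl member's barrier moves by -4.1 kcal/mol and the 4-cyanophenyl member's by -4.2 kcal/mol; with its sign, as the 4-cyanophenyl member's barrier less the 3-furyl member's, the gap reads -1.4 kcal/mol and then -1.5 kcal/mol: a move of 0.1 kcal/mol.

Over 76 counted pairs, made of 74 reactions of this class, the median size of a barrier's move is 3.9 kcal/mol, that of a gap's move 0.4 kcal/mol; 0.9 kcal/mol or less is the move of eight gaps in ten; taken over the 50 pairs whose gap is called in electronic energy: the same order in free energy in 40, the other order in 1, too close to call in 9; the class's count takes in this pair too.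

Where a further pair of the class comes in, what the gap is in electronic energy serves as the estimate in free energy, and eight of ten stay within 0.9 kcal/mol of that; against a gap's 0.4 kcal/mol, a barrier's own median move is 3.9 kcal/mol: twice as much or more; how true the harmonic treatment is lies outside these numbers.

Here the gap moves by 0.1 kcal/mol, which is within the allowance of 0.9 kcal/mol; the pair's order holds: the 4-cyanophenyl member has the lower barrier in electronic energy and in free energy.

How often such an estimate holds was counted on some computed cases of the class; for further cases it may hold less often.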